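`Fc1ccc([C:10]2=[C:4](F)[C:1](=[O:2])[C:9](=[O:8])[O:7]2)cc1>>[O+:8]#[C-:9].Fc1ccc([C:10](=[O:7])[C:4](F)=[C:1]=[O:2])cc1`

`CCO[C:10]1=[C:4](F)[C:1](=[O:2])[C:9](=[O:8])[O:7]1>>CCO[C:10]([C:4](F)=[C:1]=[O:2])=[O:7].[C-:9]#[O+:8]`

Read from left to right, both reactions drawn here are of one class: each is a loss of carbon monoxide from a furan-2,3-dione to an alpha-oxoketene.

The single change between the two structures is the group on C10: the 4-fluorophenyl member bears a 4-fluorophenyl ring there, attached through a ring carbon, and the ethoxy member bears an ethoxy group, attached through its oxygen atom. The rest of the two reactants is identical. Each is a five-membered ring built from C1, C4, C10, O7 and C9. C1 carries the carbonyl oxygen O2, C9 carries the carbonyl oxygen O8 and is bonded to the ring oxygen O7, and C4 carries a fluorine atom and is double-bonded to C10. In both reactions two ring bonds break, O7-C9 and C9-C1, and no bond forms between atoms that were unbonded. C9 departs with O8 as carbon monoxide, and C9-O8 becomes its triple bond. In the open chain that remains, O7-C10 rises to a double bond, C4-C10 drops to a single bond and C1-C4 rises to a double bond. The varied group therefore sits on C10, which is neither end of a breaking bond but is directly bonded to O7, an atom that loses a bond. The second product is a ketene, with C1 as its central carbon and the fluorine atom still on C4. In the 4-fluorophenyl member, C10 ends as a ketone carbonyl carbon; in the ethoxy member, it ends as an ester carbonyl carbon.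

One set of geometries, from B3LYP-D3(BJ)/def2-SVP, serves both levels; gaps of 1.0 kcal/mol or less are left uncalled; electronic energy and the gas phase apply to every barrier here; both members' barriers are counted from the reactant at its lowest located minimum.

The 4-fluorophenyl member comes to a barrier of 35.0 kcal/mol at M06-2X/def2-TZVP, the ethoxy member to one of 21.3 kcal/mol; the gap is 13.7 kcal/mol, and the lower barrier is the ethoxy member's.

For the 4-fluorophenyl member the barrier at ωB97M-V/def2-TZVP is 33.2 kcal/mol, for the ethoxy member it is 20.2 kcal/mol: the two lie 13.0 kcal/mol apart, and the ethoxy member has the lower barrier.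

Between M06-2X/def2-TZVP and ωB97M-V/def2-TZVP the two barriers move by -1.8 kcal/mol (the 4-fluorophenyl member) and -1.1 kcal/mol (the ethoxy member); the gap between the two, counted as the ethoxy member's barrier less the 4-fluorophenyl member's, changes from -13.7 kcal/mol to -13.0 kcal/mol, by 0.7 kcal/mol.

With 391 pairs of 284 reactions of this class counted, the same change of level moves a barrier by 1.2 kcal/mol in the median and a pair's gap by 0.2 kcal/mol, sizes without sign; eight of ten gaps move by 0.6 kcal/mol or less; where the gap is called at M06-2X/def2-TZVP, in 226 pairs, the order holds at ωB97M-V/def2-TZVP in 213, turns in none and is too close to call in 13; this pair is one of those counted.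

For a further pair of this class, the gap at M06-2X/def2-TZVP carries over to ωB97M-V/def2-TZVP as it is, within 0.6 kcal/mol in eight cases of ten; the barriers themselves move at least twice as far: 1.2 kcal/mol in the median against 0.2 kcal/mol; these numbers leave aside how near either level comes to the truth.

The gap of this pair moves by 0.7 kcal/mol, which lies beyond the 0.6 kcal/mol that covers eight cases of ten; the ethoxy member has the lower barrier at M06-2X/def2-TZVP and at ωB97M-V/def2-TZVP alike: the order holds.

How often such an estimate holds was counted on some computed cases of the class; for further cases it may hold less often.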